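`C[n:3]1[n:6][n:7][c:4](-c2ccccc2-c2ccoc2)[n:5]1`

Start at the reacting atoms as drawn: a methyl group sits on N3, and a benzene ring sits on C4. That benzene ring carries a furan ring on the carbon next to the one bonded to C4, and the furan is attached through one of its carbons that has no bond to the furan oxygen. The reaction as drawn is `C[n:3]1[n:6][n:7][c:4](-c2ccccc2-c2ccoc2)[n:5]1>>C[N-:3][N+:5]#[C:4]c1ccccc1-c1ccoc1.[N:6]#[N:7]`. As drawn, from left to right, this step is a loss of dinitrogen from a 2-substituted tetrazole to a nitrile imine.

On the left stands a single neutral molecule, `C[n:3]1[n:6][n:7][c:4](-c2ccccc2-c2ccoc2)[n:5]1`, whose tetrazole is a five-membered ring of four nitrogens and one carbon. Going round it from the methyl-bearing atom, the ring runs N3, N6, N7, C4, N5 and back to N3. N5, N6 and N7 carry no group of their own.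

On the right stand two molecules. One is dinitrogen, `[N:6]#[N:7]`, built from N6 and N7, with a triple bond drawn between them. The other, `C[N-:3][N+:5]#[C:4]c1ccccc1-c1ccoc1`, is an open chain that runs from the methyl group through N3 and N5 to C4 and on to the benzene ring with its furan. N3 in this chain has a formal negative charge and N5 a formal positive charge, and C4-N5 is drawn as a triple bond. C4 now has two neighbours, N5 and a benzene carbon.

Two bonds break, C4-N7 and N3-N6. No new pair of atoms is joined: each bonded pair on the right is already bonded in the tetrazole.

Reaction energies are differences between the separate, relaxed molecules of the two sides; the energies are electronic, in the gas phase; only the level of the energy changes: the geometries are those of B3LYP-D3(BJ)/def2-SVP. From M06-2X/def2-TZVP to ωB97M-V/def2-TZVP this step's reaction energy goes from 20.7 kcal/mol to 24.8 kcal/mol; the shift is +4.1 kcal/mol. Among the 274 steps counted for this class, the median shift is +3.6 kcal/mol and eight of ten fall between +3.0 kcal/mol and +5.4 kcal/mol; this step, one of those counted, lies inside that span. For a further step of this class, add 3.6 kcal/mol to the value at M06-2X/def2-TZVP, and the result estimates its reaction energy at ωB97M-V/def2-TZVP, usually to within 1.8 kcal/mol (how far the span above reaches from its median); what the margin covers is the shift's spread among the counted steps, not the error of either level. Applied to this step, the rule turns 20.7 kcal/mol into 24.3 kcal/mol (plus 3.6 kcal/mol), where ωB97M-V/def2-TZVP gives 24.8 kcal/mol; 0.5 kcal/mol apart, inside the margin.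

How often such an estimate holds was counted on some computed cases of the class; for further cases it may hold less often.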